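Reactant end of the path, before any bond has started to change: one open-chain molecule, and the whole step is drawn as `CC(=O)N(C)C[CH2:1][N+:2]#[C-:4]>>CC(=O)N(C)C[CH2:1][C:4]#[N:2]`. The step drawn here, read from left to right, is a rearrangement of an isocyanide to a nitrile.

Reactant to begin with, read from the reacting end of the chain. C4 is the terminal carbon. It is bonded to N2 and to nothing else, and it carries the formal negative charge. N2 carries the formal positive charge and has two neighbours: C4 through a triple bond and C1 through a single bond. C1 is a methylene carbon with two hydrogens, and its one remaining bond goes to a second methylene carbon. That second methylene is attached to the amide nitrogen, which carries a methyl group and an acetyl group. So the amide nitrogen stands two bonds from C1, the carbonyl carbon three bonds from C1, and the chain has no branch between C1 and the amide nitrogen. Substituents at the reacting atoms, as drawn: C4 and N2 bear none beyond each other and C1, while C1 bears its two hydrogens and the methylene that leads to the amide.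

Now the product. C1 is a methylene carbon here too, with the same two hydrogens and the same neighbouring methylene. Its partner in the reacting group is now C4. C4 has two neighbours, C1 and N2, and N2 is the terminal atom, bonded to C4 alone. The carbon-nitrogen triple bond is drawn as a triple bond on both sides. The two formal charges of the reactant are gone, and the chain ends in a cyano group. The amide part, with its methyl and acetyl groups, is drawn identically on both sides.

Bookkeeping for the step: C1-C4 forms and C1-N2 breaks. Both of these bonds are at C1, the one atom that changes its partner, while C4 and N2 stay bonded to each other. One molecule goes in, one comes out, and both sides have the same atoms. No hydrogen changes its place. What remains to ask of the path: how far have C1-C4 and C1-N2 come at the saddle point?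

At B3LYP-D3(BJ)/def2-SVP in the gas phase: electronic energies, counted from the minimum at the reactant end of the path; a bond's progress is the share made of its change in Wiberg bond order between the path's two ends. The barrier comes to 43.2 kcal/mol, the reaction energy to -20.2 kcal/mol. The saddle point in numbers: C1-C4 1.81 Å (bond order 0.54) and C1-N2 1.86 Å (bond order 0.45). There the two forming and breaking bonds have come 53% of their way on the mean; in its class, 195 steps computed alike, the median is 61% and eight of ten lie between 53% and 62%: this step lies at the lower edge of that span, within a point of its end. Three classes computed alike, in the order of their median reaction energies, each with that median and with the median of how far the bonds have come at its saddle points: 1,461 steps of the kind a 1,3-dipolar cycloaddition of a nitrile oxide to an alkene: -34.6 kcal/mol, 26%; this step's own class, 195 steps: -19.3 kcal/mol, 61%; 408 steps of the kind a cheletropic loss of sulfur dioxide from a 3-sulfolene to a diene: +1.1 kcal/mol, 54%. On a next step of this step's class allow for 8 points to either side of the class's median: eight of ten or more of its steps lie within that. At the more reliable ωB97M-V/def2-TZVP the median reaction energy for the 1,3-dipolar cycloaddition of a nitrile oxide to an alkene would be about -45 kcal/mol in place of -34.6 kcal/mol. At ωB97M-V/def2-TZVP the median reaction energy for the cheletropic loss of sulfur dioxide from a 3-sulfolene to a diene would be about +14 kcal/mol in place of +1.1 kcal/mol.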